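`COC(=O)c1ccc([CH2:5][CH2:1][O:2][CH:4]=[O:6])cc1>>COC(=O)c1ccc([CH:5]=[CH2:1])cc1.[O:2]=[CH:4][OH:6]`

`C1CC1[CH2:5][CH2:1][O:2][CH:4]=[O:6]>>[OH:6][CH:4]=[O:2].C1CC1[CH:5]=[CH2:1]`

Read from left to right, both reactions drawn here are of one class: each is an ester pyrolysis (syn elimination of an acid from a carboxylic or carbonic ester).

The single change between the two structures is the group on C5. The 4-(methoxycarbonyl)phenyl member carries a benzene ring there, with a methyl ester on the ring carbon opposite the point of attachment, and the cyclopropyl member carries a three-membered carbon ring. Apart from that group, the two reactants are drawn alike: each is a formate ester in which C5 is bonded to the methylene carbon C1, C1 is bonded to the ester oxygen O2, and O2 is bonded to the formyl carbon C4, which bears the carbonyl oxygen O6. C5 also bears the transferred hydrogen H5. In both members, H5-O6 forms, while H5-C5 and C1-O2 break. C5-C1 rises to a double bond, O2-C4 rises to a double bond, and C4-O6 drops to a single bond. At the transition state, the reacting atoms C5, H5, O6, C4, O2 and C1 form a ring of six atoms. The varied group is therefore attached directly to a reacting atom: C5, which loses its bond to H5. The products of each member are formic acid, built from H5, O6, C4 and O2, and a terminal alkene that keeps the varied group on C5.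

No structure is optimised anew for either level: the geometries are those of B3LYP-D3(BJ)/def2-SVP; for either member a barrier is the height above the reactant at its lowest located minimum; the kind of energy and the medium stay the same throughout: electronic energy, in the gas phase; which barrier is the lower is said only for gaps over 1.0 kcal/mol. The barriers at B3LYP-D3(BJ)/def2-SVP are 45.1 kcal/mol for the 4-(methoxycarbonyl)phenyl member and 50.3 kcal/mol for the cyclopropyl member, a gap of 5.2 kcal/mol with the 4-(methoxycarbonyl)phenyl member as the lower. At B3LYP-D3(BJ)/def2-TZVP, the 4-(methoxycarbonyl)phenyl member has a barrier of 45.0 kcal/mol and the cyclopropyl member one of 49.1 kcal/mol, a gap of 4.1 kcal/mol with the 4-(methoxycarbonyl)phenyl member as the lower. The 4-(methoxycarbonyl)phenyl member's barrier moves by -0.1 kcal/mol from B3LYP-D3(BJ)/def2-SVP to B3LYP-D3(BJ)/def2-TZVP, the cyclopropyl member's by -1.2 kcal/mol; the gap between the two, counted as the cyclopropyl member's barrier less the 4-(methoxycarbonyl)phenyl member's, changes from +5.2 kcal/mol to +4.1 kcal/mol, by 1.1 kcal/mol. Over 157 counted pairs, made of 169 reactions of this class, the sizes of the moves have these medians: 1.2 kcal/mol for a barrier, 0.5 kcal/mol for a gap; for eight of ten gaps the move is 1.2 kcal/mol or less; the order that is called at B3LYP-D3(BJ)/def2-SVP, in 105 pairs, stands at B3LYP-D3(BJ)/def2-TZVP in 94, is turned round in none and is too close to call in 11; the count holds this pair too. As for a further pair of this class, what the gap is at B3LYP-D3(BJ)/def2-SVP serves as the estimate at B3LYP-D3(BJ)/def2-TZVP, and 1.2 kcal/mol is what eight of ten keep within; a barrier by itself moves by 1.2 kcal/mol in the median, at least twice as far as a gap (0.5 kcal/mol); what is counted is how the change of level carries through a pair, not the error of either level. This pair's gap moves by 1.1 kcal/mol, within the 1.2 kcal/mol that eight of ten keep; the order of the two holds, with the 4-(methoxycarbonyl)phenyl member the lower at B3LYP-D3(BJ)/def2-SVP as at B3LYP-D3(BJ)/def2-TZVP.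

How often such an estimate holds was counted on some computed cases of the class; for further cases it may hold less often.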